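In the reaction `[H]/[N:7]=[CH:4]/[CH:1]=[C:8](\C)O.[CH4:2]>>C[C:8](O)(/[CH:1]=[CH:4]\[NH2:7])[CH3:2]`, C8 carries a hydroxyl group and a methyl group and stands in a double bond to C1. C1 and C4 each bear one hydrogen, C4 is double-bonded to N7, and N7 carries one hydrogen of its own. The four atoms C8, C1, C4 and N7 make up a conjugated chain with the hydroxyl group at one end and the imine nitrogen at the other. The partner is methane, `[CH4:2]`, whose carbon C2 bears four hydrogens, one of them named H2. In the product `C[C:8]([CH3:2])(O)/[CH:1]=[CH:4]\[NH2:7]`, C8 holds two methyl groups and the hydroxyl group, and N7 is an amino group on a new alkene. Reading the two sides against each other, C8-C2 forms, N7-H2 forms and C2-H2 breaks. C8-C1 drops to a single bond, N7-C4 drops to a single bond, and C1-C4 rises to a double bond. The reacting atoms C8, C1, C4, N7, H2 and C2 form a ring of six atoms at the transition state.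

From these structures one would expect a demanding step. The forecaster reasoned that methane offers neither a lone pair nor a polarized bond to help break its strong C2-H2 bond. The forecaster argued that conjugate additions of unactivated alkanes would rank among the highest-barrier thermal processes. It concluded that the barrier should stand above anything a polar addition would show. The forecaster expected the hydroxyl group on C8 to push electron density along the chain toward N7. The forecaster thought of nitrogen as the basic end of the chain and the natural acceptor of H2 as a proton. The forecaster inferred that C8 would then be left electron-poor and would draw in the departing methyl fragment with its electron pair. The N7-H2 bond should therefore be advanced before the C8-C2 bond is substantially formed. The forecaster judged the breaking of C2-H2 to be the demanding part and expected a late, product-like transition state. It pictured hydrogen transfer first and carbon-carbon closure second, so the path would run in two stages.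

For the energies along the path, unless something else is named, an energy here is an electronic energy at B3LYP-D3(BJ)/def2-SVP in the gas phase, and a barrier is counted from the complex of the two partners. For the bonds, bond orders are Wiberg bond orders in the IAO basis and charges are IAO charges. Three bonds are the ones to watch: C8-C2, N7-H2 and C2-H2. In the calculation, at 1% of the stretch of the path in which the bonds change the electronic energy at B3LYP-D3(BJ)/def2-SVP in the gas phase is 15.6 kcal/mol above the complex of the two partners, with C8-C2 at 2.71 Å (bond order 0.02), N7-H2 at 1.86 Å (0.06), C2-H2 at 1.09 Å (0.90).

How high is the top of the path? The climb to the transition state comes out as a 47.4 kcal/mol barrier in electronic energy above the complex of the two partners at B3LYP-D3(BJ)/def2-SVP in the gas phase. Beside it stands a 52.0 kcal/mol barrier in electronic energy above the complex of the two partners at ωB97M-V/def2-TZVP//B3LYP-D3(BJ)/def2-SVP in the gas phase. On the size of the barrier, the blind forecast of 75.0 kcal/mol for the barrier in electronic energy above the complex of the two partners at B3LYP-D3(BJ)/def2-SVP in the gas phase came out 27.6 kcal/mol too high.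

Where does the transition state lie? The transition state comes at 41% of the stretch of the path in which the bonds change. Turning to the position on the path, the blind forecast that the transition state would be late does not hold: judged by how far the bond changes have come, the transition state is central.

Do the three bonds change together or one after the other? C2-H2 is half changed at 37% of the stretch of the path in which the bonds change, N7-H2 is half changed at 38% of that stretch, and C8-C2 is half changed at 51% of that stretch. The structure of the saddle point adds two facts: C2-H2 and N7-H2 are about equally far along at the transition state, and N7-H2 is further along than C8-C2 at the transition state. The blind forecast that N7-H2 would change before C8-C2 along the path has the numbers leaning its way: they put N7-H2 ahead, though not by enough on every measure for a firm call. The forecast that the path would run in two stages does not hold: along the path the bonds change in one stage.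

The same three bonds are worth reading once more near the far side of the stretch. There, in the computed path, at 98% of the stretch of the path in which the bonds change the electronic energy at B3LYP-D3(BJ)/def2-SVP in the gas phase is 14.2 kcal/mol above the complex of the two partners, with C8-C2 at 1.84 Å (bond order 0.88), N7-H2 at 1.01 Å (0.88), C2-H2 at 2.02 Å (0.02). At 98% of that stretch the path is not yet at its end: the energy there lies 19.9 kcal/mol above the minimum at the product end of the path. The calculation gives a -5.7 kcal/mol reaction energy in electronic energy between the minima at the two ends of the path at B3LYP-D3(BJ)/def2-SVP in the gas phase.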